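Three bonds have to be made or broken in the step `C[CH2:5][C@H:8](C=O)[O:7][C:2](C)=[O:6]>>C/[CH:5]=[CH:8]/C=O.C[C:2](=[O:7])[OH:6]`: H5-O6 forms, and H5-C5 and C8-O7 break. The step drawn here, read from left to right, is an ester pyrolysis (syn elimination of an acid from a carboxylic or carbonic ester).

In the reactant `C[CH2:5][C@H:8](C=O)[O:7][C:2](C)=[O:6]`, C8 bears the aldehyde group and the ester oxygen O7, and its neighbour C5 bears H5 and a methyl group. O7 is joined to C2, which also carries a methyl group and the doubly bonded O6. The atoms H5, C5, C8, O7, C2 and O6 are thus bonded in that sequence as an open chain. H5-O6 closes this chain, and at the transition state the reacting atoms form a ring of six atoms.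

The step gives `C/[CH:5]=[CH:8]/C=O` and `C[C:2](=[O:7])[OH:6]`. In these drawn structures, C5-C8 rises to a double bond, O7-C2 rises to a double bond and C2-O6 drops to a single bond. The oxygen that was doubly bonded to C2 now carries H5, and the oxygen that was joined to C8 remains on C2 as the carbonyl oxygen of the acid. C8 is a stereocentre in the reactant. Across the new double bond, the methyl group on C5 and the aldehyde group on C8 are drawn trans.

Throughout, the level is B3LYP-D3(BJ)/def2-SVP in the gas phase and the energies are given in electronic energy, unless something else is named; a barrier is counted from the minimum at the reactant end of the path. Bond orders are Wiberg bond orders in the IAO basis. The path has a single stage.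

Along that path, the atoms to watch are H5, between C5 and O6, and O7 on C8. At 24% of the stretch of the path in which the bonds change the electronic energy at B3LYP-D3(BJ)/def2-SVP in the gas phase is 32.5 kcal/mol above the minimum at the reactant end of the path, with H5-O6 at 1.74 Å (bond order 0.06), H5-C5 at 1.09 Å (0.85), C8-O7 at 1.74 Å (0.74).

Where does the transition state lie? The transition state lies at 62% of the stretch of the path in which the bonds change. How high is it? The climb to it comes out as a barrier of 47.6 kcal/mol in electronic energy above the minimum at the reactant end of the path at B3LYP-D3(BJ)/def2-SVP in the gas phase. Beside that figure stands a barrier of 53.3 kcal/mol in electronic energy above the minimum at the reactant end of the path at ωB97M-V/def2-TZVP//B3LYP-D3(BJ)/def2-SVP in the gas phase. How far have the three bonds changed there? The three forming and breaking bonds have made 50% of their change in bond order at the transition state, on average: by that measure (under 40% early, over 60% late) it is central; where it lies on the way, in per cent of the stretch, is another measure. The transition state is s-cis: the oxygen of the non-reacting carbonyl group on C8 lies on the same side of its bond to C8 as the forming double bond C5-C8.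

Then the same three bonds are looked at once more: H5-O6, H5-C5 and C8-O7. At 75% of the stretch of the path in which the bonds change the electronic energy at B3LYP-D3(BJ)/def2-SVP in the gas phase is 38.3 kcal/mol above the minimum at the reactant end of the path, with H5-O6 at 1.05 Å (bond order 0.66), H5-C5 at 1.60 Å (0.16), C8-O7 at 2.07 Å (0.14). At 75% of that stretch the path is not yet at its end: the energy there lies 30.1 kcal/mol above the minimum at the product end of the path. The calculation gives an 8.2 kcal/mol reaction energy in electronic energy between the minima at the two ends of the path at B3LYP-D3(BJ)/def2-SVP in the gas phase.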